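`CCO[C:3](=[CH2:1])[N-:8][N+:2]#[C:5]c1ccccc1>>CCO[C:3]1=[N:8][N:2]=[C:5](c2ccccc2)[CH2:1]1`

`FC(F)[C:3](=[CH2:1])[N-:8][N+:2]#[C:5]c1ccccc1>>FC(F)[C:3]1=[N:8][N:2]=[C:5](c2ccccc2)[CH2:1]1`

Taken from left to right as drawn, each of the two reactions is a 1,5-electrocyclisation of an N-vinyl nitrile imine.

A single group separates the ethoxy member from the difluoromethyl member: C3 carries an ethoxy group in the one and a difluoromethyl group in the other. On the left-hand side, each member is an open chain. C1 is a terminal methylene carbon doubly bonded to C3, and C3 is singly bonded to N8, which bears a formal negative charge. N8 is joined to N2, which bears a formal positive charge, and N2 is triply bonded to C5, the carbon that carries the phenyl ring. The right-hand side of each member is an uncharged ring of five atoms, three of them carbon and two nitrogen. For both members, that side has one bond which the left-hand side lacks, the single bond C5-C1, and no bond is gone outright. There, C3-C1 is a single bond, N8-C3 is a double bond and C5-N2 is a double bond. The changed group stands on C3 on both sides, attached through its oxygen in the ethoxy member and through its carbon in the difluoromethyl member. C3 is therefore itself an atom whose bonds change, and in the ring C1 lies between C3 and C5.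

Only the kind of energy changes; level and medium stay B3LYP-D3(BJ)/def2-SVP and the gas phase; reactants and products keep the structures optimised at B3LYP-D3(BJ)/def2-SVP, where their harmonic frequencies are computed as well; a reaction energy is, for both members, the difference between the reactant and the product, each at its lowest located minimum, left-hand side subtracted from right-hand side; two reaction energies within 1.0 kcal/mol of each other are too close to call; otherwise the more negative one is named as the lower; in the free energies the temperature is 298.15 K and each molecule is an ideal gas at 1 atm.

For the reaction energy in electronic energy the calculation returns -45.7 kcal/mol for the ethoxy member and -38.7 kcal/mol for the difluoromethyl member; the ethoxy member's reaction energy is the lower of the two, by 7.0 kcal/mol.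

The ethoxy member has a reaction energy of -40.5 kcal/mol in free energy, the difluoromethyl member one of -35.1 kcal/mol: a difference of 5.4 kcal/mol, and the ethoxy member lies lower.

Run the difluoromethyl member's reaction forwards and the ethoxy member's backwards, on paper: the energy of that exchange is the difluoromethyl member's reaction energy less the ethoxy member's.

The ethoxy member's reaction energy shifts by +5.2 kcal/mol between electronic energy and free energy; the difluoromethyl member's shifts by +3.6 kcal/mol: the difference goes from +7.0 kcal/mol to +5.4 kcal/mol, a change of 1.6 kcal/mol.

In this class, where 86 pairs of 59 reactions are counted, the median sizes are 3.6 kcal/mol for the shift of a reaction energy and 0.3 kcal/mol for the change of a difference; in eight pairs out of ten the change stays at 0.7 kcal/mol or less; a lower member can be named in electronic energy in 54 pairs: in free energy the same member is lower in 49, the other in none, and the call is too close in 5; this pair was itself counted for the class.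

Given a further pair from this class, take the difference in free energy to be its value in electronic energy: within 0.7 kcal/mol of that value eight times out of ten; in 49 of the 54 ranked pairs the lower member stays the same; a difference changes by 0.3 kcal/mol in the median, a reaction energy on its own shifts by 3.6 kcal/mol: at least twice as much; the 0.7 kcal/mol reflects how the differences scatter, not how accurate the harmonic treatment is.

This pair's own difference changes by 1.6 kcal/mol between the two settings, outside the rule's 0.7 kcal/mol; the ethoxy member stays the lower member, in electronic energy and in free energy.

How often such an estimate holds was counted on some computed cases of the class; for further cases it may hold less often.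

With the geometries unchanged, a better level, ωB97M-V/def2-TZVP, gives electronic reaction energies of -56.5 kcal/mol for the ethoxy member and -50.5 kcal/mol for the difluoromethyl member.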